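Note to self, the step as drawn: `C=C[C:9]#[N+:6][O-:5].CCS(=O)(=O)[C:4]#[N:8]>>C=C[c:9]1[n:6][o:5][c:4](S(=O)(=O)CC)[n:8]1`. The step drawn here, read from left to right, is a 1,3-dipolar cycloaddition of a nitrile oxide to a nitrile.

Start with what hangs on the reacting atoms. In the left-hand molecule, `C=C[C:9]#[N+:6][O-:5]`, C9 carries a vinyl group and is triply bonded to N6. N6 carries a formal plus charge, and O5, at the end of the chain, carries a formal minus charge and has N6 as its one neighbour. In the partner, `CCS(=O)(=O)[C:4]#[N:8]`, C4 is bonded to the sulfur of an ethylsulfonyl group and triply bonded to N8. That sulfur also bears two oxygens and the ethyl group, while N8 is a bare end with no substituent.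

Five atoms react: C9, N6 and O5 from the nitrile oxide, C4 and N8 from the nitrile. The two ends of the three-atom chain, C9 and O5, are the atoms that take new partners. C9-N8 forms, and O5-C4 forms. At the saddle point the reacting atoms form a ring of five atoms. C9-N6 and N8-C4 are triple bonds in the reactants as drawn, and in a Kekulé drawing of the product each is a double bond. No bond inside the vinyl group or the ethylsulfonyl group changes in the drawing.

The product has a new ring, closed through those two new bonds: C9 now bears the vinyl group, N6 and N8; C4 bears the ethylsulfonyl group, O5 and N8; the formal charges on N6 and O5 are gone. Every atom of both reactants ends up in this one product.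

Geometries from B3LYP-D3(BJ)/def2-SVP; on them electronic energies in the gas phase, barriers from the separated molecules. Between M06-2X/def2-TZVP and ωB97M-V/def2-TZVP this step's barrier moves by -2.8 kcal/mol: from 11.0 kcal/mol to 8.2 kcal/mol. That move has a median of -2.9 kcal/mol in its class (32 steps computed alike) and runs from -3.2 kcal/mol to -2.4 kcal/mol in eight of ten: this step lies inside that span. A next step of this class computed alike: its barrier at M06-2X/def2-TZVP plus the class's median, give or take 0.5 kcal/mol, is what to expect at ωB97M-V/def2-TZVP: it held in eight of ten or more of these steps. For this step the sum is 8.1 kcal/mol and the barrier at ωB97M-V/def2-TZVP 8.2 kcal/mol: 0.1 kcal/mol apart, within the allowance; taken as it is, the barrier at M06-2X/def2-TZVP misses that at ωB97M-V/def2-TZVP by 2.8 kcal/mol; this step is one of the 32 steps counted.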